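`C=[C:5]1[O:1][C:6](=O)[C@:9]1(C)C(F)F`

C9 carries a methyl group and a difluoromethyl group, C5 carries an exocyclic methylene group, and C6 carries a carbonyl oxygen. The step as drawn is `C=[C:5]1[O:1][C:6](=O)[C@:9]1(C)C(F)F>>C=[C:5]=[O:1].C[C:9](C(F)F)=[C:6]=O`. The step drawn here, read from left to right, is a [2+2] cycloreversion of a 4-alkylidene beta-lactone to two ketenes.

On the left stands one molecule, `C=[C:5]1[O:1][C:6](=O)[C@:9]1(C)C(F)F`, and it holds a single four-membered ring of three carbons and one oxygen. On the right stand two open-chain molecules, `C=[C:5]=[O:1]` and `C[C:9](=[C:6]=O)C(F)F`. Two bonds of the ring break, C9-C5 and C6-O1, and these two lie opposite each other in the ring. No pair of atoms that is unbonded on the left is joined on the right. C9-C6 rises to a double bond, and O1-C5 rises to a double bond. C5 and O1 end up in `C=C=O`, as its central carbon and its oxygen. C6 and C9 end up in `C[C:9](=[C:6]=O)C(F)F`, as its central carbon and its substituted terminal carbon. The methyl and difluoromethyl groups thus stand on a doubly bonded carbon on the right, and C9, a stereocentre as drawn on the left, is one no longer.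

The geometries, the harmonic frequencies and the energies all come from one level, B3LYP-D3(BJ)/def2-SVP in the gas phase; the class is one in which one molecule becomes two; the two reaction energies told here are taken between the separate, relaxed molecules of the two sides, as the product side's energy less the reactant side's; each species counts as an ideal gas at 1 atm, 298.15 K. This step's reaction energy: 29.0 kcal/mol in electronic energy, 11.4 kcal/mol in free energy; the correction is -17.6 kcal/mol. One molecule ends as two, so vibration has turned into free motion: the entropy term alone comes to -14.3 kcal/mol; the remaining -3.3 kcal/mol of the correction comes from zero-point energy and thermal enthalpy. For the 8,144 computed steps of whatever class in which one molecule becomes two, the largest with 24 non-hydrogen atoms, the middle one of the corrections is -15.1 kcal/mol; four in five stay between -17.1 kcal/mol and -13.3 kcal/mol; a step of an unknown class can go by this: take 15.1 kcal/mol off its electronic reaction energy, give or take 2.0 kcal/mol. That margin comes from the steps counted, most of which lose a small molecule, and does not hold for every class: many steps that split a molecule take off about 18 kcal/mol. Counting this class alone, 54 steps give a median correction of -17.2 kcal/mol, four in five between -17.7 kcal/mol and -16.9 kcal/mol; the step told here stands inside that range. The class's rule gives a further step's reaction energy in free energy as its electronic reaction energy less 17.2 kcal/mol, give or take 0.5 kcal/mol, as far as that range reaches from the median; the margins told here describe the correction's spread, not the reaction energy's accuracy. Worked on this step, the rule by the count of molecules gives 13.9 kcal/mol; computed: 11.4 kcal/mol; 2.5 kcal/mol apart, outside the count's margin of 2.0 kcal/mol. With the class's median instead, 29.0 kcal/mol less 17.2 kcal/mol makes 11.8 kcal/mol, 0.4 kcal/mol away from the computed 11.4 kcal/mol, inside the class's margin of 0.5 kcal/mol; here the class's rule comes nearer.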